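`C[CH:4]=[N+:7]=[N-:8].C/[CH:2]=[CH:1]/CO`

Look at what sits on the atoms that react. On the diazo side, C4 carries a methyl group and one hydrogen, and it is joined by a double bond to N7. N8 stands at the end of the chain, and the drawing puts a plus charge on N7 and a minus charge on N8. On the alkene side, each carbon of the double bond carries one hydrogen and one carbon group: C2 has a methyl group, and C1 has a hydroxymethyl group. The hydroxyl oxygen stands one carbon away from C1.

The reaction as drawn is `C[CH:4]=[N+:7]=[N-:8].C/[CH:2]=[CH:1]/CO>>C[C@H:4]1[N:7]=[N:8][C@@H:2](C)[C@@H:1]1CO`. As drawn, from left to right, this step is a 1,3-dipolar cycloaddition of a diazo compound to an alkene.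

Two bonds form. C4-C1 joins the carbon with the methyl group to the carbon with the hydroxymethyl group, and N8-C2 joins the end nitrogen to the carbon with the other methyl group. The product is a five-membered ring. Going round it one meets C4, N7, N8, C2 and C1, and then C4 again. C1-C2 drops to a single bond, and C4-N7 drops to a single bond. N7-N8 is drawn double on both sides, and the drawn charges on N7 and N8 are gone from the product. All three ring carbons carry a hydrogen and one carbon group, with the hydroxymethyl group on C1 between the two carbons that bear methyl groups.

Now the path itself: what follows is electronic energy at B3LYP-D3(BJ)/def2-SVP in the gas phase, with each barrier counted from the complex of the two partners, wherever nothing else is named. Bond orders are Wiberg bond orders in the IAO basis.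

Where does the transition state lie? The transition state is reached at 38% of the stretch of the path in which the bonds change. Look at C4-C1 and N8-C2 there: at 38% of the stretch of the path in which the bonds change, the electronic energy at B3LYP-D3(BJ)/def2-SVP in the gas phase is 17.0 kcal/mol above the complex of the two partners, with C4-C1 at 2.25 Å (bond order 0.33), N8-C2 at 2.31 Å (0.28).

How high is that climb? The step costs a 17.0 kcal/mol barrier in electronic energy above the complex of the two partners at B3LYP-D3(BJ)/def2-SVP in the gas phase, with an 18.2 kcal/mol barrier in electronic energy above the complex of the two partners at ωB97M-V/def2-TZVP//B3LYP-D3(BJ)/def2-SVP in the gas phase beside it.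

Is the transition state early or late? Early or late is judged here by the bond orders: on average the two forming bonds have come 31% of their way at the transition state (early under 40%, late over 60%), which makes it early; the place on the way, in per cent of the stretch, is a second measure. The path runs in one stage.

Turn again to C4-C1 and N8-C2: at 97% of the stretch of the path in which the bonds change, the electronic energy at B3LYP-D3(BJ)/def2-SVP in the gas phase is 21.9 kcal/mol below the complex of the two partners, with C4-C1 at 1.60 Å (bond order 0.94), N8-C2 at 1.68 Å (0.87). From the point at 97% of that stretch the energy has 8.1 kcal/mol yet to fall to the minimum at the product end of the path. The calculation gives a reaction energy that comes to -30.0 kcal/mol in electronic energy between the minima at the two ends of the path at B3LYP-D3(BJ)/def2-SVP in the gas phase. For steps of this kind the more reliable ωB97M-V/def2-TZVP puts the reaction energy about 8 kcal/mol lower than B3LYP-D3(BJ)/def2-SVP does, which would make it about -38 kcal/mol for this step.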